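I start with the structures as drawn: `COCC[C:9]#[CH:6].C[S:5][OH:3]>>COCC/[CH:9]=[CH:6]/[S@:5](C)=[O:3]`. In the alkyne, C9 carries the chain that ends in the methoxy group, and C6 is the terminal carbon with its one hydrogen. In the partner, S5 carries a methyl group and O3, and O3 carries H3. In the product, the former H3 is bonded to C9, S5 is bonded to C6, and O3 is the sulfoxide oxygen.

Now I count the changes. C9-H3 forms. C6-S5 forms. O3-H3 breaks. That makes two new bonds and one broken bond, all in the same step. The triple bond of the alkyne ends as a double bond in the product, and S5-O3 goes from a single to a double bond. The step drawn here, read from left to right, is a syn addition of a sulfenic acid to an alkyne over five centres, giving the vinyl sulfoxide.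

Two questions are open. How high is the barrier to this step? How much does that number differ from one level of theory to the next? I also want the reaction energy at each level.

I need a reference. The saddle point and the minima on both sides were optimised at B3LYP-D3(BJ)/def2-SVP, and each other level here is a single point on those structures. Unless the sentence names something else, read every energy as electronic energy at B3LYP-D3(BJ)/def2-SVP in the gas phase and every barrier as measured from the separated molecules.

I begin with the geometry's own level. The calculation gives a 10.1 kcal/mol barrier in electronic energy above the separated molecules at B3LYP-D3(BJ)/def2-SVP in the gas phase. For the whole step I have a -25.5 kcal/mol reaction energy in electronic energy between the separate, relaxed molecules of the two sides at B3LYP-D3(BJ)/def2-SVP in the gas phase.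

I change the basis set next. The level B3LYP-D3(BJ)/def2-TZVP differs from the geometry's own level in the basis set alone. It yields an 11.7 kcal/mol barrier in electronic energy above the separated molecules at B3LYP-D3(BJ)/def2-TZVP//B3LYP-D3(BJ)/def2-SVP in the gas phase. The step then carries a -31.0 kcal/mol reaction energy in electronic energy between the separate, relaxed molecules of the two sides at B3LYP-D3(BJ)/def2-TZVP//B3LYP-D3(BJ)/def2-SVP in the gas phase. In electronic energy in the gas phase, the change from B3LYP-D3(BJ)/def2-SVP to B3LYP-D3(BJ)/def2-TZVP//B3LYP-D3(BJ)/def2-SVP raises the barrier, counted from the separated molecules, by 1.6 kcal/mol.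

Now I go back to the first basis set and swap the functional, which brings me to PBE0-D3(BJ)/def2-SVP. Here the saddle point stands at a 7.3 kcal/mol barrier in electronic energy above the separated molecules at PBE0-D3(BJ)/def2-SVP//B3LYP-D3(BJ)/def2-SVP in the gas phase. The two sides are separated by a -30.0 kcal/mol reaction energy in electronic energy between the separate, relaxed molecules of the two sides at PBE0-D3(BJ)/def2-SVP//B3LYP-D3(BJ)/def2-SVP in the gas phase. In electronic energy in the gas phase, the change from B3LYP-D3(BJ)/def2-SVP to PBE0-D3(BJ)/def2-SVP//B3LYP-D3(BJ)/def2-SVP lowers the barrier, counted from the separated molecules, by 2.8 kcal/mol.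

I take ωB97M-V/def2-TZVP after that. The same structures give a 15.7 kcal/mol barrier in electronic energy above the separated molecules at ωB97M-V/def2-TZVP//B3LYP-D3(BJ)/def2-SVP in the gas phase. For the two sides I get a -29.6 kcal/mol reaction energy in electronic energy between the separate, relaxed molecules of the two sides at ωB97M-V/def2-TZVP//B3LYP-D3(BJ)/def2-SVP in the gas phase. In electronic energy in the gas phase, the change from B3LYP-D3(BJ)/def2-SVP to ωB97M-V/def2-TZVP//B3LYP-D3(BJ)/def2-SVP raises the barrier, counted from the separated molecules, by 5.6 kcal/mol.

One level remains, B3LYP/6-31G(d). The saddle point now comes out with a 15.5 kcal/mol barrier in electronic energy above the separated molecules at B3LYP/6-31G(d)//B3LYP-D3(BJ)/def2-SVP in the gas phase. The step as a whole has a -23.7 kcal/mol reaction energy in electronic energy between the separate, relaxed molecules of the two sides at B3LYP/6-31G(d)//B3LYP-D3(BJ)/def2-SVP in the gas phase. In electronic energy in the gas phase, the change from B3LYP-D3(BJ)/def2-SVP to B3LYP/6-31G(d)//B3LYP-D3(BJ)/def2-SVP raises the barrier, counted from the separated molecules, by 5.4 kcal/mol.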